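`CC[n:1]1[n:3][c:7](-c2cccc(Cl)c2)[o:4][c:5]1=O`

I start with what is drawn. An ethyl group sits on N1. A chlorophenyl ring sits on C7. C5 carries a doubly bonded oxygen and stands between N1 and O4. N3 links N1 to C7, so the ring has five atoms. The step as drawn is `CC[n:1]1[n:3][c:7](-c2cccc(Cl)c2)[o:4][c:5]1=O>>CC[N-:1][N+:3]#[C:7]c1cccc(Cl)c1.O=[C:5]=[O:4]`. As drawn, from left to right, this step is a loss of carbon dioxide from a 1,3,4-oxadiazol-2(3H)-one to a nitrile imine.

Two bonds break: C7-O4 and N1-C5. On the right, C7 is bonded to N3 by a triple bond, and C5 sits with O4 in carbon dioxide.

One would expect N1-C5 to be the tougher bond, held by donation of the N1 lone pair into the carbonyl. The forecaster reasoned that the aryl ring and the N3 lone pair would stabilise C7 and N3 as C7-O4 stretched. C7-O4 should then lengthen ahead of N1-C5. The forecaster argued that N1-C5 would have no cause to pause once C7-O4 was largely gone, so one continuous stage should result. The forecaster judged that the products would lie well above the reactant. It expected the triple bond and the charge separation to develop only near the end, so the transition state should come late. The forecaster expected a barrier set by the lost ring delocalisation and the new dipole. The aryl group and the ethyl group should lower it somewhat.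

Now I walk the path. I count energies one way: barriers are counted from the minimum at the reactant end of the path; unless something else is named they are given in electronic energy, in the gas phase, at B3LYP-D3(BJ)/def2-SVP. For bonds, by bond order is meant the Wiberg bond order in the IAO basis.

I look at C7-O4 and N1-C5 on the climb. At 25% of the stretch of the path in which the bonds change the electronic energy at B3LYP-D3(BJ)/def2-SVP in the gas phase is 43.4 kcal/mol above the minimum at the reactant end of the path, with C7-O4 at 1.95 Å (bond order 0.58), N1-C5 at 1.46 Å (0.94).

Do C7-O4 and N1-C5 change together, or one after the other? The blind forecast that C7-O4 would change before N1-C5 along the path holds: along the path C7-O4 changes before N1-C5. C7-O4 reaches half of its change at 27% of the stretch of the path in which the bonds change, and N1-C5 reaches half of its change at 57% of that stretch. The blind forecast that the path would run in one stage holds: along the path the bonds change in one stage.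

Where does the transition state lie? The transition state lies at 54% of the stretch of the path in which the bonds change. The blind forecast that the transition state would be late holds: the two breaking bonds have made 68% of their change in bond order at the transition state, on average: by that measure (under 40% early, over 60% late) it is late; where it lies on the way, in per cent of the stretch, is another measure.

How high is the top? The calculation gives a barrier of 61.3 kcal/mol in electronic energy above the minimum at the reactant end of the path at ωB97M-V/def2-TZVP//B3LYP-D3(BJ)/def2-SVP in the gas phase. Beside it stands a barrier of 55.1 kcal/mol in electronic energy above the minimum at the reactant end of the path at B3LYP-D3(BJ)/def2-SVP in the gas phase. The blind forecast of 38.0 kcal/mol for the barrier in electronic energy above the minimum at the reactant end of the path at B3LYP-D3(BJ)/def2-SVP in the gas phase came out 17.1 kcal/mol too low.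

Beyond the top, I look at C7-O4 and N1-C5 again. At 76% of the stretch of the path in which the bonds change the electronic energy at B3LYP-D3(BJ)/def2-SVP in the gas phase is 53.1 kcal/mol above the minimum at the reactant end of the path, with C7-O4 at 2.73 Å (bond order 0.03), N1-C5 at 1.91 Å (0.35). The point at 76% of that stretch is not the path's end: its energy stands 10.4 kcal/mol above the minimum at the product end of the path. The step carries a 42.7 kcal/mol reaction energy in electronic energy between the minima at the two ends of the path at B3LYP-D3(BJ)/def2-SVP in the gas phase.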